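Exam question: which bonds change in `COc1ccccc1[SiH2:5][C:2](C)=[O:4]>>COc1ccccc1[SiH2:5][O:4][C:2]C`, and what does the drawing show at the reacting atoms?

Si5-O4 has to be made and Si5-C2 has to be broken; each side of the arrow is one neutral molecule with no formal charge on any atom. The step drawn here, read from left to right, is a 1,2-shift of silicon from carbon to oxygen in an acylsilane. The reactant `COc1ccccc1[SiH2:5][C:2](C)=[O:4]` is the acylsilane: Si5 carries two hydrogens and a phenyl ring with a methoxy group ortho to the silicon, and its fourth bond goes to the carbonyl carbon C2, which also bears a methyl group. The product `C[C:2][O:4][SiH2:5]c1ccccc1OC` is a siloxycarbene, in which O4 stands between Si5 and C2. At silicon, the new partner is oxygen in place of carbon. C2-O4 drops to a single bond, and the new Si5-O4 bond gives O4 its second single bond. The count at C2 runs from four bonds in the reactant, the double bond counted twice, to two in the product. C2 is the carbene centre of the product, with two of its valence electrons outside any bond.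

Everything here is at B3LYP-D3(BJ)/def2-SVP in the gas phase, the geometries and harmonic frequencies too; throughout this class one molecule becomes another; for both reaction energies the reactant side's energy is taken off the product side's: a difference between the reactant and the product, each at its lowest located minimum; free energies are for ideal gases at 298.15 K, each species at 1 atm. The correction of this step is -1.2 kcal/mol: its reaction energy is 33.9 kcal/mol in electronic energy and 32.7 kcal/mol in free energy. -0.5 kcal/mol is the entropy term by itself: with the count of molecules unchanged, translation carries over and rotation nearly so; beside the entropy term stands -0.7 kcal/mol of zero-point energy and thermal enthalpy. Across all classes, over 14,077 computed steps in which one molecule becomes another (none larger than 26 non-hydrogen atoms), the corrections centre on a median of 0.0 kcal/mol, with four in five between -1.7 kcal/mol and +2.8 kcal/mol; where no class is known, nothing is added to the electronic reaction energy; keep a margin of 2.8 kcal/mol. Set apart as this class, 105 counted steps show a median correction of -0.8 kcal/mol, with -1.5 kcal/mol to -0.1 kcal/mol for four in five; the step told here stands inside that range. On a further step of the class the estimate of the reaction energy in free energy is its electronic reaction energy less 0.8 kcal/mol, give or take 0.7 kcal/mol, that range's farthest reach from its median; both margins are on the correction between the two kinds of energy, neither on the level's own error. Worked on this step, the rule by the count of molecules keeps 33.9 kcal/mol; computed: 32.7 kcal/mol; 1.2 kcal/mol apart, inside the count's margin of 2.8 kcal/mol. With the class known, 33.9 kcal/mol less 0.8 kcal/mol comes to 33.1 kcal/mol, which leaves 0.4 kcal/mol to the computed 32.7 kcal/mol, inside the class's margin of 0.7 kcal/mol; here the class's rule comes nearer.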